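`CC[N:4]([SiH3:1])[C:3](C)=[O:2]>>CC/[N:4]=[C:3](\C)[O:2][SiH3:1]`

`C[C:3](=[O:2])[N:4](c1ccncc1)[SiH3:1]>>C/[C:3]([O:2][SiH3:1])=[N:4]\c1ccncc1`

Taken from left to right as drawn, each of the two reactions is a 1,3-shift of a silyl group from nitrogen to oxygen.

The ethyl member and the 4-pyridyl member share the same four reacting atoms: the silicon Si1, the oxygen O2, the carbon C3 and the nitrogen N4. Si1 carries three hydrogen atoms in each, and C3 carries a methyl group. On the left-hand side of each reaction stands an amide: Si1 is bonded to N4, N4 to C3, and C3 to O2 by a double bond. On the right-hand side stands an isomer of that amide, with Si1 bonded to O2 and a double bond between C3 and N4. The right-hand side has the Si1-O2 bond, which the left-hand side lacks, and the Si1-N4 bond is gone. C3-O2 drops to a single bond, and N4-C3 rises to a double bond. The one changed group stands on N4 on both sides, directly on an atom whose bonds change and next to C3. In the ethyl member it is an ethyl group, attached through its methylene carbon. In the 4-pyridyl member it is a 4-pyridyl group. That ring has six members, one of them a nitrogen atom, and is attached through the carbon opposite that nitrogen.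

Both reaction energies are defined alike: the difference between the reactant and the product, each at its lowest located minimum, with the left-hand side subtracted; lower means more negative or less positive, and a lower member is named only where the two differ by more than 1.0 kcal/mol; neither the kind of energy nor the medium changes: each number is an electronic reaction energy in the gas phase; the same structures, those optimised at B3LYP-D3(BJ)/def2-SVP, are used at both levels.

At M06-2X/def2-TZVP the ethyl member shows a reaction energy of 3.1 kcal/mol, the 4-pyridyl member one of -1.3 kcal/mol: the 4-pyridyl member is lower in reaction energy by 4.4 kcal/mol.

The ethyl member's reaction energy at ωB97M-V/def2-TZVP amounts to 3.9 kcal/mol, the 4-pyridyl member's to -0.1 kcal/mol; the two differ by 4.0 kcal/mol, with the 4-pyridyl member the lower.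

On paper, the 4-pyridyl member's reaction forwards and the ethyl member's backwards add up to an exchange, whose energy is the 4-pyridyl member's reaction energy less the ethyl member's.

Putting ωB97M-V/def2-TZVP in place of M06-2X/def2-TZVP shifts the ethyl member's reaction energy by +0.8 kcal/mol and the 4-pyridyl member's by +1.2 kcal/mol; the difference was -4.4 kcal/mol and becomes -4.0 kcal/mol: a change of 0.4 kcal/mol.

From 171 reactions of this class 244 pairs were formed and counted: 0.1 kcal/mol is the median size of a difference's change, 0.9 kcal/mol that of a reaction energy's shift; in eight pairs out of ten the change is 0.4 kcal/mol or less; 109 pairs can be ranked at M06-2X/def2-TZVP, and at ωB97M-V/def2-TZVP the ranking is unchanged in 93, reversed in none and lost, as too close, in 16; this pair is one of the pairs counted for the class.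

For one more pair from the class, the difference at M06-2X/def2-TZVP is kept as the estimate at ωB97M-V/def2-TZVP, with 0.4 kcal/mol either way covering eight cases out of ten; the ranking is kept in 93 of 109 ranked pairs; one reaction energy alone shifts by 0.9 kcal/mol in the median, at least double the 0.1 kcal/mol of a difference; whether either level is right in itself, these counts do not say.

This pair's own difference changes by 0.4 kcal/mol between the two settings, within the rule's 0.4 kcal/mol; the 4-pyridyl member stays the lower member, at M06-2X/def2-TZVP and at ωB97M-V/def2-TZVP.

How often such an estimate holds was counted on some computed cases of the class; for further cases it may hold less often.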